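`COC(=O)[C@@H]1[C@@H](S(C)(=O)=O)[C@@H:4]2[N:2]=[N:9][C@@:3]1(C)[N:7]=[N:8]2`

C3 carries a methyl group and C4 a hydrogen atom in the reactant `COC(=O)[C@@H]1[C@@H](S(C)(=O)=O)[C@@H:4]2[N:2]=[N:9][C@@:3]1(C)[N:7]=[N:8]2`. These two carbons are the bridgeheads of a bicyclic frame, and three links of two atoms each run between them. One link is the nitrogen pair N2 and N9, with N2 on C4 and N9 on C3. The second is the nitrogen pair N7 and N8, with N7 on C3 and N8 on C4. The third is a pair of ring carbons, each bearing one hydrogen.

Which groups stand next to the reacting carbons? The ring carbon joined to C3 bears the methyl ester group, and the ring carbon joined to C4 bears the methylsulfonyl group. Each of these two groups therefore stands one carbon away from a bridgehead.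

What happens to this frame? As drawn, the step runs `COC(=O)[C@@H]1[C@@H](S(C)(=O)=O)[C@@H:4]2[N:2]=[N:9][C@@:3]1(C)[N:7]=[N:8]2>>COC(=O)[C@@H]1[C@@H](S(C)(=O)=O)[CH:4]=[N:2][N:9]=[C:3]1C.[N:8]#[N:7]`.

As drawn, from left to right, this step is a retro-Diels-Alder loss of dinitrogen from the bicyclic adduct of an azine and an alkene.

Which bonds go? Two bonds break: C3-N7 and N8-C4. The nitrogen pair N7 and N8 leaves the frame as `[N:8]#[N:7]`, and N7-N8 rises to a triple bond.

What becomes of the nitrogen pair that stays? C3-N9 rises to a double bond. C4-N2 rises to a double bond as well. N2-N9 drops to a single bond.

What is left of the bicyclic frame? The organic product is `COC(=O)[C@@H]1[C@@H](S(C)(=O)=O)[CH:4]=[N:2][N:9]=[C:3]1C`. A single ring of six atoms remains, made of four carbons and two neighbouring nitrogens.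

And the groups? The methyl group stays on C3, and C4 keeps its hydrogen atom. The methyl ester and methylsulfonyl groups stay on their ring carbons, and the drawing changes neither of those two carbons. C3 and C4 each have four neighbours in the reactant and three in the product.

Are the two breaking bonds alike as drawn? Each is a single bond between a bridgehead carbon and a nitrogen, but their carbons differ: C3-N7 starts from the carbon with the methyl group, beside the ester-bearing carbon, and N8-C4 ends on the carbon with the hydrogen atom, beside the sulfonyl-bearing carbon.

Counted from the minimum at the reactant end of the path, the energies are electronic, at B3LYP-D3(BJ)/def2-SVP in the gas phase; how far a bond has come is measured by the share made of its change in Wiberg bond order from end to end of the path. This step's barrier is 8.4 kcal/mol and its reaction energy -40.2 kcal/mol. The saddle point has C3-N7 at 1.83 Å (bond order 0.55) and N8-C4 at 1.78 Å (bond order 0.60).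

41%: so far, on the mean, the two breaking bonds have come at the saddle point; over 376 steps of the class, computed alike, the median is 39%, and the middle eight tenths run from 36% to 42%: this step lies at the upper edge of that span, within a point of its end. These steps split at their median reaction energy, -35.3 kcal/mol: the more downhill half has its saddle points at a median of 38%, the other half at 39%: within a point of each other: in this class the two halves do not part; this step is of the more downhill half. Beside two other classes computed alike, from the most downhill on, each with its median reaction energy and the median of how far the bonds have come at its saddle points: this step's own class, 376 steps: -35.3 kcal/mol, 39%; 176 steps of the kind a six-electron ring closure of a dienylketene to a cyclohexa-2,4-dienone: -29.4 kcal/mol, 26%; 133 steps of the kind an uncatalysed transfer of two hydrogens from an alcohol to a carbonyl group: +6.0 kcal/mol, 51%. A next step of this step's class has 3 points to allow for around the class's median: eight of ten or more of its steps keep within that.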